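The bonds to be made and broken can be read from the labelled atoms of the reaction as drawn, `CC(C)[C:3]1=[CH:8][C:6](=O)[C@@H:5]1[Si](C)(C)C>>CC(C)/[C:3]([CH:8]=[C:6]=O)=[CH:5]\[Si](C)(C)C`. C6-C5 breaks, C6-C8 rises to a double bond, C3-C5 rises to a double bond, and C8-C3 drops to a single bond. The step drawn here, read from left to right, is an electrocyclic ring opening of a cyclobutenone to a vinylketene.

What is the starting molecule? It is `CC(C)[C:3]1=[CH:8][C:6](=O)[C@@H:5]1[Si](C)(C)C`, and it holds a four-membered ring of carbon atoms alone. Going round that ring, C3 is joined to C8 by the double bond, C8 to C6, C6 to C5, and C5 to C3. All the bonds of the ring stand among the bonds that change.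

What sits on the reacting atoms? C3 bears the isopropyl group. C8 bears one hydrogen. C6 is the carbonyl carbon, with its oxygen doubly bonded. C5 bears one hydrogen and the trimethylsilyl group, and it is the stereocentre of the ring, drawn with a defined configuration.

Does the step join any atoms that stand apart in the reactant? It joins none. Three of the bonds that change link the same atoms on both sides of the arrow, and C6-C5 is the one link that is lost.

What is new in the product? `CC(C)/[C:3]([CH:8]=[C:6]=O)=[CH:5]\[Si](C)(C)C` is an open chain. C6 now bears two double bonds, one to C8 and one to its oxygen. C3 and C5 are now doubly bonded, C5 is no longer a stereocentre, and as drawn its trimethylsilyl group stands on the same side of that double bond as the isopropyl group on C3.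

The geometries come from B3LYP-D3(BJ)/def2-SVP; the barriers, electronic energies in the gas phase, count from the reactant at its lowest located minimum. The barrier of this step: 26.2 kcal/mol at B3LYP/def2-SVP; 25.9 kcal/mol at B3LYP-D3(BJ)/def2-SVP; the move, -0.3 kcal/mol. That move has a median of -0.5 kcal/mol in its class (578 steps computed alike) and runs from -1.3 kcal/mol to +0.1 kcal/mol in eight of ten: this step lies inside that span. Between B3LYP/def2-SVP and B3LYP-D3(BJ)/def2-SVP the class's median move is small, -0.5 kcal/mol: on a next step of this class computed alike it is the allowance that counts: 0.8 kcal/mol around the barrier at B3LYP/def2-SVP with the median added, as in eight of ten or more of these steps. This step's own sum, 25.7 kcal/mol, misses its barrier at B3LYP-D3(BJ)/def2-SVP by 0.2 kcal/mol: within the allowance.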